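I start with what the two paths share. They leave from one structure and arrive at one connectivity, and the step as drawn is `COC[C:9](=[CH2:3])[CH2:6][B-:1](F)(F)[N+:7](C)=[CH2:8]>>COC[C:9]([CH2:3][CH2:8][N:7](C)[B:1](F)F)=[CH2:6]`.

I read the atoms. B1 carries two fluorines and a formal negative charge, and it holds the allyl chain through C6. N7 carries a formal positive charge and a methyl group, and it has a double bond to C8. C9 bears the methoxymethyl group and a double bond to the methylene end C3.

Now I write down the drawn changes. C3-C8 forms. C6-B1 breaks. C9-C6 rises to a double bond. C3-C9 drops to a single bond. N7-C8 drops to a single bond. That gives me a carbon-carbon bond between the two methylene ends, and boron ends up neutral with three bonds. I am happy with that reading.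

I trace the loop next. B1, C6, C9, C3, C8 and N7 are the reacting atoms, and at the transition state they form a ring of six atoms. Both paths have this same ring of six. The fork lies in its shape. On one path the six atoms lie roughly as in the boat form of cyclohexane. On the other they lie roughly as in the chair form. I name the paths accordingly: the boat path and the chair path.

I fix my terms here: bond orders are Wiberg bond orders in the IAO basis and charges are IAO charges, at B3LYP-D3(BJ)/def2-SVP. Three questions are open. How far have the bonds come at each saddle point? How high is each barrier? What sets the two saddle points apart?

I take the boat path now. On average the two forming and breaking bonds stand at 41% of their change in bond order at the transition state of the allyl shift over the boat path.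

I turn to the chair path. On average the two forming and breaking bonds stand at 32% of their change in bond order at the transition state of the allyl shift over the chair path.

Heights are next, and I need one common zero for both paths. Energies are given in electronic energy at ωB97M-V/def2-TZVP//B3LYP-D3(BJ)/def2-SVP in the gas phase and a barrier is counted from the reactant at its lowest located minimum, unless something else is named. Path against path, from the allyl shift over the boat path to the allyl shift over the chair path the barrier in electronic energy above the reactant at its lowest located minimum at ωB97M-V/def2-TZVP//B3LYP-D3(BJ)/def2-SVP in the gas phase goes down by 10.0 kcal/mol, from 17.3 kcal/mol to 7.3 kcal/mol. On the fork itself, the allyl shift over the chair path is favoured over the allyl shift over the boat path, of the paths computed.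

I go on to the third question, one property at a time. How evenly do the forming and breaking bonds move? The synchronicity at the transition state of the allyl shift over the boat path, 0.91, is larger than that at the transition state of the allyl shift over the chair path, 0.74. On the chair path I can name the order of the two bonds: at the transition state of the allyl shift over the chair path, C3-C8 is further along than C6-B1.

Where does each saddle point stand along its path? The transition state of the allyl shift over the boat path is central. For the other path, the transition state of the allyl shift over the chair path is early.

And the charges? The two paths are about the same in the charge on C3, the charge on C6, the charge on B1 and the charge on C8, all at the transition state.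

What about the product end of each path? The reaction energy in electronic energy between the reactant and the product, each at its lowest located minimum at ωB97M-V/def2-TZVP//B3LYP-D3(BJ)/def2-SVP in the gas phase on the allyl shift over the boat path, -22.3 kcal/mol, is higher than that on the allyl shift over the chair path, -23.6 kcal/mol.

One further comparison of the two barriers remains. The barrier in electronic energy above the reactant at its lowest located minimum at B3LYP-D3(BJ)/def2-SVP in the gas phase on the allyl shift over the boat path, 13.1 kcal/mol, is higher than that on the allyl shift over the chair path, 3.9 kcal/mol.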